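Seeing `C[N+:4](C)([C@@H:3](C1OCCO1)[CH:5]=[CH2:9])[O-:2]>>C[N:4](C)[O:2][CH2:9]/[CH:5]=[CH:3]\C1OCCO1`, the forecaster mistakenly thought of a weak, formally charged nitrogen-oxygen bond being traded for a normal carbon-oxygen bond, when in fact the nitrogen-oxygen bond only loses its formal charges and it is a carbon-nitrogen bond that breaks.

As drawn, from left to right, this step is a [2,3]-Meisenheimer rearrangement of an allylic amine oxide.

What does the drawing show? N4 carries a formal positive charge, two methyl groups and the oxide oxygen O2, which bears the formal negative charge. N4 is also bonded to C3, and C3 bears the dioxolane ring and the vinyl group made of C5 and C9. In the product N4 is neutral and O2 stands between N4 and C9. C9-O2 forms and C3-N4 breaks, while C9-C5 drops to a single bond and C5-C3 rises to a double bond. The dioxolane ring is drawn alike on both sides.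

What should the transition state look like, and how hard should it be to reach? The forecaster reasoned that the charge separation of the reactant should vanish in the neutral product. The forecaster concluded that the step should be substantially exothermic. It reasoned that the transition state should therefore be early, closer to the reactant than to the product. Both changing bonds were expected to be still long there. It guessed a height for the barrier, and it guessed a length at the transition state for C9-O2 and for C3-N4.

Where do the two bonds stand? The calculation locates the transition state with a single imaginary frequency of 143i cm-1. The reactant end of the path has C3-N4 measuring 1.55 Å at the reactant end of the path. The breaking bond then shows C3-N4 measuring 2.20 Å at the transition state. The forecast of 2.20 Å for C3-N4 was exactly right, which counts as a hit. On the oxygen side the optimised structure has C9-O2 measuring 2.30 Å. The forecast of 2.10 Å for C9-O2 was 0.20 Å too short. The path closes with C9-O2 measuring 1.42 Å at the product end of the path.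

Which of the two bonds moves in the imaginary mode? Of the stretching of the two forming and breaking bonds in the imaginary mode, C9-O2 makes up 63%, and of the stretching of the two forming and breaking bonds in the imaginary mode, C3-N4 makes up 37%.

How far has each bond come? Bond orders are Wiberg bond orders in the IAO basis and charges are IAO charges, at B3LYP-D3(BJ)/def2-SVP. The two bonds that form and break show a bond order of 0.25 for C9-O2 at the transition state and a bond order of 0.35 for C3-N4. The carbon chain from C3 to C9 carries a bond order of 1.34 for C5-C3 and a bond order of 1.61 for C9-C5. C9-O2 has made 25% of its change in bond order, and C3-N4 has made 61% of its change in bond order. At the transition state, C3-N4 is further along than C9-O2. On average the two forming and breaking bonds stand at 43% of their change in bond order at the transition state. The blind forecast that the transition state would be early does not hold: this is a central transition state.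

What happens to the charges on the way to that point? The oxide oxygen starts with a charge of -0.71 e on O2 at the reactant end of the path and arrives at a charge of -0.47 e on O2 at the transition state. The nitrogen starts with a charge of 0.28 e on N4 at the reactant end of the path and arrives at a charge of 0.18 e on N4 at the transition state. The carbon bearing the dioxolane ring starts with a charge of -0.03 e on C3 at the reactant end of the path and arrives at a charge of -0.13 e on C3 at the transition state. The terminal carbon starts with a charge of -0.28 e on C9 at the reactant end of the path and arrives at a charge of -0.20 e on C9 at the transition state.

How high is the climb, and what does the step yield overall? Here the level is ωB97M-V/def2-TZVP//B3LYP-D3(BJ)/def2-SVP in the gas phase, energies are told in enthalpy and a barrier is measured from the reactant at its lowest located minimum, save where something else is named. For the step as a whole the calculation has a -11.0 kcal/mol reaction energy in enthalpy between the reactant and the product, each at its lowest located minimum at ωB97M-V/def2-TZVP//B3LYP-D3(BJ)/def2-SVP in the gas phase. Continuum surroundings come next. Going from the gas phase to a conductor-like polarizable continuum model of acetonitrile at B3LYP-D3(BJ)/def2-SVP, in electronic energy, raises the barrier, counted from the reactant at its lowest located minimum, by 3.6 kcal/mol. Going from the gas phase to a conductor-like polarizable continuum model of toluene at B3LYP-D3(BJ)/def2-SVP, in electronic energy, raises the barrier, counted from the reactant at its lowest located minimum, by 1.9 kcal/mol. The barrier itself comes last. One set of structures, the saddle point and the minima on both sides as optimised at B3LYP-D3(BJ)/def2-SVP, gives a barrier in enthalpy above the reactant at its lowest located minimum in the gas phase of 13.4 kcal/mol at B3LYP-D3(BJ)/def2-SVP, 15.1 kcal/mol at B3LYP-D3(BJ)/def2-TZVP, 22.6 kcal/mol at ωB97X-D/6-311+G(d,p), 20.3 kcal/mol at ωB97X-D/def2-SVP and 24.1 kcal/mol at ωB97M-V/def2-TZVP. The blind forecast of 21.0 kcal/mol for the barrier in enthalpy above the reactant at its lowest located minimum at ωB97M-V/def2-TZVP//B3LYP-D3(BJ)/def2-SVP in the gas phase was 3.1 kcal/mol too low.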